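Drawn as `N[C:1](C(=O)O)([OH:9])[CH:5]=[C:2]=[O:4]>>N/[C:1](C(=O)O)=[CH:5]/[C:2](=[O:4])[OH:9]`, the reactant carries an amino group, a hydroxyl group and a carboxylic acid group on C1, and next to C1 stands C5, the hydrogen-bearing end of a ketene unit in which C5 is double-bonded to C2 and C2 to O4. The bonds that change in this step: a carbon-oxygen bond forms, a carbon-oxygen bond breaks, a carbon-carbon single bond becomes a double bond and a carbon-carbon double bond becomes a single bond; the members of its class, steps that start from one molecule, drawn from two public data sets and recomputed here, share this pattern. Membership goes by the changing bonds and by which of them share an atom, not by what else the molecule bears; the largest member has 10 non-hydrogen atoms. Both molecules are drawn neutral and open-chain, with the same atoms on each side, so the step is an isomerisation of one molecule. The reacting atoms make a chain of C1, C5 and C2, with O9 attached at one end of it and O4 at the other. O9 is the oxygen of the hydroxyl group, and C2, the central carbon of the ketene unit, bears no hydrogen. The C2-O9 bond forms and the C1-O9 bond breaks, so the hydroxyl group, hydrogen included, passes from C1 to C2. C2-C5 drops to a single bond and C1-C5 rises to a double bond. At the saddle point, four of the five labelled atoms form a ring and the other lies outside it. New in the product is a second carboxylic acid group at C2, made up of O4 and O9, and C1 now bears the amino group, the original carboxylic acid group and the double bond to C5. Barriers from the minimum at the reactant end of the path, in electronic energy, in the gas phase, on geometries optimised at B3LYP-D3(BJ)/def2-SVP. 21.7 kcal/mol at B3LYP/def2-SVP, 21.6 kcal/mol at B3LYP-D3(BJ)/def2-SVP: this step's barrier moves by -0.1 kcal/mol between the two. In its class, 302 steps computed alike, the same change comes to -0.4 kcal/mol in the median and to between -1.1 kcal/mol and +0.2 kcal/mol in eight of ten: this step lies inside that span. The class's median move is small, -0.4 kcal/mol, so it is the allowance that counts; the barrier at B3LYP-D3(BJ)/def2-SVP of a next step computed alike is estimated by its barrier at B3LYP/def2-SVP with the class's median added, give or take 0.7 kcal/mol: of the steps counted, eight of ten or more bear that out. Left as it stands, this step's 21.7 kcal/mol at B3LYP/def2-SVP lies 0.1 kcal/mol from its barrier at B3LYP-D3(BJ)/def2-SVP; the sum with the median, 21.3 kcal/mol, is 0.3 kcal/mol off, within the allowance; for this one step adding the median widens the miss. This step is one of the 302 steps counted.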